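One starting structure, two ways out of it: `CO[CH2:7][C:5]1([N+:9](=[O:4])[O-:10])CCCCCC1`. We have a seven-membered carbon ring here. One ring carbon, C5, carries a nitro group and a methoxymethyl arm. Let us read the two paths off the board, and let us note at once where they part: they differ in which hydrogen the nitro oxygen O10 takes.

On the methoxymethyl hydrogen path, drawn as `CO[CH2:7][C:5]1([N+:9](=[O:4])[O-:10])CCCCCC1>>CO[CH:7]=[C:5]1CCCCCC1.[N:9](=[O:4])[OH:10]`, O10 takes H7 from C7, the carbon of the arm that is bonded to the ether oxygen. From here on we shorten that name to "methyl hydrogen path", though H7, like its rival on the ring, is a methylene hydrogen and not a methyl one. H7-O10 forms, H7-C7 breaks, C5-N9 breaks, and C7-C5 rises to a double bond. On the methylene hydrogen path, drawn as `COC[C@@:5]1([N+:9](=[O:4])[O-:10])CCCCC[CH2:2]1>>COC[C:5]1=[CH:2]CCCCC1.[N:9](=[O:4])[OH:10]`, O10 takes H2 from C2, a ring carbon bonded to C5. H2-O10 forms, H2-C2 breaks, C5-N9 breaks, and C2-C5 rises to a double bond.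

The labels help us here: C5, N9 and O10 are the same atoms on both paths, while H7 on C7 and H2 on C2 are the two rival hydrogens. On either path the hydrogen sits on a carbon bonded directly to C5, and the nitrogen leaves from C5 itself. Both paths end with nitrous acid, `O=NO`, beside an alkene: `COC=C1CCCCCC1` with its double bond outside the ring, or `COCC1=CCCCCC1` with its double bond inside the ring.

One convention goes up in the corner of the board: charges are IAO charges and bond orders are Wiberg bond orders in the IAO basis, at B3LYP-D3(BJ)/def2-SVP. Three questions stand open. What do the changing bonds look like at each transition state? How high is each barrier from the shared reactant? And what, if anything, tells the two transition states apart?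

We take the path through C7 and H7 now. The optimised structure has 1.33 Å for H7-O10 and 1.31 Å for H7-C7 and 2.39 Å for C5-N9 at the transition state of the methyl hydrogen path. Turning to the path through C2 and H2, we read off 1.30 Å for H2-O10 and 1.34 Å for H2-C2 and 2.31 Å for C5-N9 at the transition state of the methylene hydrogen path.

Now for the heights, and a convention for them. Energies are given in electronic energy at ωB97M-V/def2-TZVP//B3LYP-D3(BJ)/def2-SVP in the gas phase and a barrier is counted from the reactant at its lowest located minimum, unless something else is named. How high do the two saddle points stand over the shared reactant? The barrier in electronic energy above the reactant at its lowest located minimum at ωB97M-V/def2-TZVP//B3LYP-D3(BJ)/def2-SVP in the gas phase on the methyl hydrogen path, 46.9 kcal/mol, and that on the methylene hydrogen path, 47.8 kcal/mol, are about the same. Set side by side, the barrier in electronic energy above the reactant at its lowest located minimum at ωB97M-V/def2-TZVP//B3LYP-D3(BJ)/def2-SVP in the gas phase of the methylene hydrogen path and that of the methyl hydrogen path lie 0.9 kcal/mol apart, which counts as about the same. That brings us back to the fork itself: the methyl hydrogen path and the methylene hydrogen path lie too close to name a winner.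

What tells the two transition states apart? We begin with the bond that both paths break. C5-N9 at the transition state of the methyl hydrogen path, 2.39 Å, is longer than that bond at the transition state of the methylene hydrogen path, 2.31 Å. How does that bond stand against the hydrogen transfer on each path? C5-N9 is further along than H7-C7 at the transition state of the methyl hydrogen path, and at the transition state of the methyl hydrogen path, H7-O10 is less advanced than C5-N9. Over on the other path, C5-N9 is further along than H2-C2 at the transition state of the methylene hydrogen path, and at the transition state of the methylene hydrogen path, C5-N9 is further along than H2-O10.

And the hydrogen in transit, between its carbon and O10? H7-C7 and H7-O10 are about equally far along at the transition state of the methyl hydrogen path. For the ring hydrogen, at the transition state of the methylene hydrogen path, H2-C2 and H2-O10 are about equally far along. Where along its path does each saddle point stand? The transition state of the methyl hydrogen path is central, and the transition state of the methylene hydrogen path is late.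

Now the charges on the atoms that both paths share. The two paths are about the same in the charge on C5, the charge on N9 and the charge on O10, all at the transition state. We turn to the atoms that differ, the travelling hydrogen and the carbon it leaves. C7 is bonded to the ether oxygen, and C2 to carbon and hydrogen alone. The calculation assigns H7 with a charge of 0.26 e at the transition state of the methyl hydrogen path and C7 with a charge of -0.08 e. Its counterparts come out as H2 with a charge of 0.28 e at the transition state of the methylene hydrogen path and C2 with a charge of -0.29 e.

The products remain on our list. The reaction energy in electronic energy between the separate, relaxed molecules of the two sides at ωB97M-V/def2-TZVP//B3LYP-D3(BJ)/def2-SVP in the gas phase on the methyl hydrogen path, 19.0 kcal/mol, is lower than that on the methylene hydrogen path, 20.1 kcal/mol. We close with the two barriers at the level of the geometries. The barrier in electronic energy above the reactant at its lowest located minimum at B3LYP-D3(BJ)/def2-SVP in the gas phase on the methyl hydrogen path, 42.7 kcal/mol, is lower than that on the methylene hydrogen path, 44.4 kcal/mol.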